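`C[Si](C)(C)O[C:4]1=[CH:7][C@@H:2](C)[S:3](=O)(=O)[CH2:8]1>>C[Si](C)(C)O[C:4](/[CH:7]=[CH:2]/C)=[CH2:8].O=[S:3]=O`

`C[C@H:2]1[CH:7]=[C:4](C2CCC2)[CH2:8][S:3]1(=O)=O>>C/[CH:2]=[CH:7]/[C:4](C1CCC1)=[CH2:8].O=[S:3]=O`

The pair shown is made of two reactions of a single class: each time, from left to right as drawn, a cheletropic loss of sulfur dioxide from a 3-sulfolene to a diene.

The single change between the two structures is the group on C4: the trimethylsiloxy member carries a trimethylsiloxy group there, joined to C4 through its oxygen, and the cyclobutyl member carries a cyclobutyl ring, joined to C4 through one of its four ring carbons. On the left-hand side of each reaction stands one molecule, a five-membered ring of S3, C2, C7, C4 and C8, with a methyl group on C2, two oxygens on S3 and a double bond between C4 and C7. On the right-hand side stand two molecules: sulfur dioxide and an open-chain diene, in which C8, C4, C7 and C2 form an unbranched chain. In both reactions the bonds C2-S3 and C8-S3 are gone. C2-C7 rises to a double bond, C4-C8 rises to a double bond, and C7-C4 drops to a single bond. The changed group sits directly on C4, one of the atoms whose bonds change: on the left-hand side at a ring carbon of the double bond, and on the right-hand side at an inner carbon of the diene.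

Lower means further towards the negative; at 1.0 kcal/mol or less apart, two reaction energies are too close to call; the structures of reactants and products were optimised once, at B3LYP-D3(BJ)/def2-SVP, and both levels use them; neither the kind of energy nor the medium changes: each number is an electronic reaction energy in the gas phase; both reaction energies are defined alike: the difference between the separate, relaxed molecules of the two sides, with the left-hand side subtracted.

For the reaction energy at M06-2X/def2-TZVP the calculation returns 15.7 kcal/mol for the trimethylsiloxy member and 17.9 kcal/mol for the cyclobutyl member, so that the trimethylsiloxy member lies 2.2 kcal/mol lower.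

At ωB97M-V/def2-TZVP the reaction energy of the trimethylsiloxy member is 16.6 kcal/mol and that of the cyclobutyl member 18.8 kcal/mol: a difference of 2.2 kcal/mol, and the trimethylsiloxy member lies lower.

The cyclobutyl member's reaction energy less the trimethylsiloxy member's equals the energy of an exchange on paper, in which the cyclobutyl member's reaction runs forwards and the trimethylsiloxy member's backwards.

The trimethylsiloxy member's reaction energy shifts by +0.9 kcal/mol between M06-2X/def2-TZVP and ωB97M-V/def2-TZVP; the cyclobutyl member's shifts by +0.9 kcal/mol; the difference is +2.2 kcal/mol both times: unchanged to the tenth.

The count for this class covers 438 pairs built from 294 reactions: signs aside, the median is 0.9 kcal/mol for a reaction energy's shift and 0.2 kcal/mol for a difference's change, and 0.5 kcal/mol bounds the change in eight pairs out of ten; a lower member is named at M06-2X/def2-TZVP in 333 pairs; at ωB97M-V/def2-TZVP that member stays lower in 314, gives way in none, and the call is too close in 19; this pair is one of the pairs counted for the class.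

If a pair is a new one of this class, no correction is applied: the difference at M06-2X/def2-TZVP is taken over at ωB97M-V/def2-TZVP, and eight times out of ten that misses by 0.5 kcal/mol or less; the lower member stays the lower in 314 of 333 pairs that can be ranked; a difference changes by 0.2 kcal/mol in the median, a reaction energy on its own shifts by 0.9 kcal/mol: at least twice as much; the 0.5 kcal/mol reflects how the differences scatter, not how accurate either level is.

The rule holds exactly here: the difference is the same to the tenth at both settings; and the trimethylsiloxy member keeps the lower reaction energy from M06-2X/def2-TZVP to ωB97M-V/def2-TZVP.

How often such an estimate holds was counted on some computed cases of the class; for further cases it may hold less often.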